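Here is the step you asked about: `[Au+:2]<-1(<-[C:5](#[C:1]1C)c1cn([C@@H]2S[C@@H](CO)[C@H](CO)C=C2)c(nc1[NH2:3])=O)<-[C:4]1N(C=CN1c1c(C)cccc1C)c1c(C)cccc1C>>[Au:2](<-[C:4]1N(c2c(C)cccc2C)C=CN1c1c(C)cccc1C)[C:5]1=[C:1](C)[NH2+:3]c2nc(n(cc12)[C@@H]1S[C@@H](CO)[C@@H](C=C1)CO)=O`

Take the drawing from its far end. There sits a ring holding a sulfur atom and a carbon-carbon double bond, with hydroxymethyl groups on two of its carbons. The ring carbon bonded to the sulfur is also bonded to a nitrogen of a pyrimidinone ring. Walk around that ring and you pass a carbonyl group, a second ring nitrogen, and then the ring carbon that bears the amino group, N3. The neighbouring ring carbon bears the alkyne: first C5, then C1, which ends in a methyl group. Both alkyne carbons hold Au2, side-on, and the walk stops at the metal. Beyond it lies C4, the carbon between the ring nitrogens of the other ligand.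

At the start Au2 bears a dixylyl imidazolylidene carbene. What happens here is the closure of a five-membered ring by a neighbouring heteroatom on a gold-bound alkyne. By the drawing, C1-N3 forms while Au2-C1 breaks. In the end drawing, Au2 sits on C5 and C4, N3 carries the positive charge, and the new ring shares an edge with the pyrimidinone. The complex is a cation with one charge, taken without a counterion. Behind energies and structures stands OrbMol v2, a neural network potential.

The drawing leaves several questions open. How far apart are N3 and C1 when the ring is closing? C1-N3 passes from 2.23 Å in the transition structure to 1.53 Å in the second minimum. Does the metal leave both alkyne carbons together? Au2-C1 moves from 2.24 Å through 2.82 Å in the transition state to 3.10 Å. Au2-C5 runs from 2.27 Å through 2.07 Å at the saddle to 2.04 Å. What becomes of the alkyne itself? At the saddle point C5-C1 reads 1.27 Å; it is 1.23 Å in the first minimum and 1.34 Å in the second minimum. At the transition state the angle Au2-C5-C1 comes to 113°; it is 73° in the first minimum and 132° in the second minimum. And what of the axis through the metal? The angle C4-Au2-C5 is 173° in the transition structure and 172° in the second minimum. Au2-C4 moves from 2.02 Å in the first minimum to 2.03 Å at the saddle and to 2.04 Å in the second minimum.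

What does the step cost in energy? OrbMol v2 imitates ωB97M-V/def2-TZVPD, and a small network trained at this level on similar steps corrected the electronic energies. The electronic energies hold no zero-point energy. Gas-phase electronic energy is meant, measured from the starting minimum. The path passes through a saddle point 24.9 kcal/mol above the start. The barrier comes from one initial conformer. The end lies 5.8 kcal/mol above the start. That leaves 19.1 kcal/mol for the reverse step.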